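`C=C[C:9]([CH:8]=[CH2:1])=[O:5].C[C:3]1=[CH:6]C1`

The ring in which the bonds change has six atoms at the saddle point, C1, C8, C9, O5, C3 and C6, and the reaction that gathers them is `C=C[C:9]([CH:8]=[CH2:1])=[O:5].C[C:3]1=[CH:6]C1>>C=C[C:9]1=[CH:8][CH2:1][C@H:6]2C[C@@:3]2(C)[O:5]1`. Start on the left. The ketone `C=C[C:9](=[O:5])[CH:8]=[CH2:1]` carries a vinyl group on each side of its carbonyl carbon C9. One of them reacts: C8 is its inner carbon, bonded to C9, and C1 is its methylene end. The other vinyl group has no labels and is still on C9 in the product. Read along the chain O5, C9, C8, C1: four atoms, with C9-O5 and C1-C8 drawn as double bonds and C8-C9 as the single bond between them. The other reactant, `C[C:3]1=[CH:6]C1`, is a cyclopropene, a three-membered ring with its double bond C6-C3 inside the ring. C3 bears the methyl group, C6 bears a hydrogen, and the third ring atom is a methylene carbon.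

Now close the ring by joining the two ends of the chain to the two carbons of that double bond. As drawn this is a hetero-Diels-Alder closure, with the carbonyl oxygen at one end of the chain. C1-C6 forms and O5-C3 forms, in the same step, so the oxygen lands on the methyl-bearing carbon and the methylene end of the vinyl group lands on the carbon with the hydrogen. Then recount the double bonds: C9-O5, C1-C8 and C6-C3 each drop to a single bond, and C8-C9 rises to a double bond. The product `C=C[C:9]1=[CH:8][CH2:1][C@H:6]2C[C@@:3]2(C)[O:5]1` has a six-membered ring running O5, C9, C8, C1, C6, C3 and back to O5. Its three-membered ring is still there, now a cyclopropane, sharing the C6-C3 edge with the six-membered ring. C3 holds the methyl group and O5, C6 holds a hydrogen and C1, and both are stereocentres as drawn. The saddle point between these structures is endo in shape.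

Energies are electronic, at B3LYP-D3(BJ)/def2-SVP; the barrier is counted from the complex of the two partners; each number in a solvent rests on single points at the gas-phase geometries and is set against the gas phase; 0.5 kcal/mol or less counts as about the same. For this step the calculation gives a barrier of 9.2 kcal/mol in the gas phase. For acetonitrile, the conductor-like model raises the barrier by 0.3 kcal/mol; SMD raises it by 0.5 kcal/mol: both count as about the same as in the gas phase. For toluene, the conductor-like model raises the barrier by 0.2 kcal/mol; SMD raises it by 0.4 kcal/mol: both count as about the same as in the gas phase. Acetonitrile and toluene leave the barrier about where the other does, 0.1 kcal/mol apart, both in the conductor-like model. Charges are IAO charges. As drawn, the labelled atoms are O5, C9, C8 and C1 of the ketone's chain and C3 and C6 of the cyclopropene ring, and at them C1-C6 and O5-C3 form, C8-C9 rises to a double bond, and C9-O5, C1-C8 and C6-C3 drop to single bonds. At the transition state the labelled atoms bear about as much charge, signs aside, as at the reactant end of the path. In every 100 steps computed alike whose labelled atoms bear about as much charge, signs aside, at the transition state, acetonitrile in the conductor-like model lowers the barrier in 51, raises it in 16 and leaves it about the same in 33: this step belongs to the 33 with about the same barrier; in SMD acetonitrile leaves this step's barrier about the same.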